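`C/[N:3]=[CH:1]/[O:8][CH:5]=O>>C[N:3]([CH:1]=[O:8])[CH:5]=O`

`C/[N:3]=[CH:1]/[O:8][C:5](=O)C1CC1>>C[N:3]([CH:1]=[O:8])[C:5](=O)C1CC1`

The two reactions drawn here belong to one class: read from left to right, each is a Mumm rearrangement.

One change separates the two structures: C5 carries a hydrogen in the hydrogen member and a cyclopropyl ring in the cyclopropyl member. Everything else is shared. Each reactant is an open chain: a methyl group on N3, a double bond from N3 to C1, a hydrogen and O8 on C1, and O8 joined to the carbonyl carbon C5. In both members N3-C5 forms and O8-C5 breaks, so C5 ends up on nitrogen. C1-O8 rises to a double bond and C1-N3 drops to a single bond. The varied group stands directly on C5, an atom that gains one bond and loses another. Each product is an imide, with N3 bearing the methyl group and the two carbonyl carbons C1 and C5: two formyl groups in the hydrogen member, one formyl group and one cyclopropanecarbonyl group in the cyclopropyl member.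

Each structure is the one optimised in the gas phase, and the solvent model is laid on it by a single point; the two barriers have one kind of zero: the reactant at its lowest located minimum; the kind of energy and the level stay the same throughout: electronic energy, at B3LYP-D3(BJ)/def2-SVP; a gap is called only where it is larger than 1.0 kcal/mol.

In the gas phase, the hydrogen member has a barrier of 22.8 kcal/mol and the cyclopropyl member one of 20.8 kcal/mol: the two lie 2.0 kcal/mol apart, and the cyclopropyl member has the lower barrier.

In a conductor-like polarizable continuum model of acetonitrile the barrier is 21.0 kcal/mol for the hydrogen member and 20.2 kcal/mol for the cyclopropyl member; the gap, 0.8 kcal/mol, is too close to call.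

The hydrogen member's barrier moves by -1.8 kcal/mol from the gas phase to the conductor-like model of acetonitrile, the cyclopropyl member's by -0.6 kcal/mol; the gap, the cyclopropyl member's barrier less the hydrogen member's, goes from -2.0 kcal/mol to -0.8 kcal/mol: a move of 1.2 kcal/mol.

With 136 pairs of 109 reactions of this class counted, a gap moves by 0.5 kcal/mol in the median where a barrier moves by 0.7 kcal/mol (sizes alone), and by 1.0 kcal/mol or less in eight pairs of ten; of the 70 pairs whose gap is called in the gas phase, the order is kept in the conductor-like model of acetonitrile by 51, turned round by none and too close to call for 19; this pair is among those counted.

When a further pair of the class is taken up, the gap in the conductor-like model of acetonitrile is estimated as the gap in the gas phase, plus or minus 1.0 kcal/mol in eight cases of ten; a single barrier moves further, though by less than twice as much: 0.7 kcal/mol in the median against 0.5 kcal/mol; how true the continuum model is lies outside these numbers.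

With 1.2 kcal/mol, the move of this pair's gap lies beyond the 1.0 kcal/mol that eight of ten keep; the order of the two is called in the gas phase and too close to call in the conductor-like model of acetonitrile.

How often such an estimate holds was counted on some computed cases of the class; for further cases it may hold less often.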